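What sits at the reacting atoms? You can read it off the drawing: `C=C/[CH:8]=[N+:9](\C)[CH2-:7].C[Se][CH:2]=[CH2:1]>>C=C[C@H:8]1[N:9](C)[CH2:7][C@@H:2]([Se]C)[CH2:1]1`. The step drawn here, read from left to right, is a 1,3-dipolar cycloaddition of an azomethine ylide to an alkene.

On the left you have two molecules. Take the ylide: C8 carries a hydrogen and a vinyl group and is double-bonded to N9, N9 carries a methyl group and a formal positive charge, and C7 is a methylene end with a formal negative charge. Now the alkene: C2 carries a hydrogen and a methylseleno group, attached through selenium, and C1 is a methylene end.

And on the right? You have one neutral molecule, built on a saturated ring of five atoms that runs N9, C7, C2, C1, C8 and closes back on N9. What is new there? C8-C1 forms, joining the vinyl-bearing carbon to the methylene end of the alkene. C7-C2 forms, joining the methylene end of the ylide to the selenium-bearing carbon. What is gone? No link between two atoms is lost outright, but C8-N9 drops to a single bond and C1-C2 drops to a single bond. The formal charges on N9 and C7 are gone as well. You will also see that C8 and C2 are stereocentres in the product, each drawn with a defined configuration.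

By reaction energy is meant the difference between the separate, relaxed molecules of the two sides; all energies are electronic energies in the gas phase; the two levels differ in how the energy is computed, not in the structures: the geometries are those of B3LYP-D3(BJ)/def2-SVP. From B3LYP-D3(BJ)/def2-SVP to ωB97M-V/def2-TZVP this step's reaction energy goes from -61.1 kcal/mol to -69.5 kcal/mol, a shift of -8.4 kcal/mol. Over 449 counted steps of this class, the same change of level shifts the reaction energy by -6.9 kcal/mol in the median, by -8.5 kcal/mol to -5.0 kcal/mol in eight of ten; this step is among those counted and lies inside that span. For a further step in this class, take 6.9 kcal/mol off its reaction energy at B3LYP-D3(BJ)/def2-SVP to estimate the one at ωB97M-V/def2-TZVP, allowing 1.9 kcal/mol, as far as that span reaches from the median; the margin is on the shift between the two levels alone, not on how accurate either level is. On this step: -61.1 kcal/mol less 6.9 kcal/mol gives -68.0 kcal/mol; at ωB97M-V/def2-TZVP the calculation gives -69.5 kcal/mol; the difference, 1.5 kcal/mol, is inside the margin.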